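`CC[c:4]1o[cH:8][cH:2][cH:7]1.NC(=O)[CH:6]=[CH2:3]>>CC[C@:4]12O[C@H:8]([CH:2]=[CH:7]1)[C@H:6](C(N)=O)[CH2:3]2`

`CC(=O)N[c:4]1o[cH:8][cH:2][cH:7]1.NC(=O)[CH:6]=[CH2:3]>>CC(=O)N[C@@:4]12O[C@@H:8]([CH:2]=[CH:7]1)[C@@H:6](C(N)=O)[CH2:3]2`

Read from left to right, both reactions drawn here are of one class: each is a Diels-Alder reaction.

The single change between the two structures is the group on C4 of the furan ring: the ethyl member carries an ethyl group there, and the acetamido member an acetamido group bonded through its nitrogen. The rest of each furan is alike: the ring oxygen joins C4 to C8, C7 and C2 complete the five-membered ring, and C4-C7 and C2-C8 are drawn as double bonds. The furan is the diene, with C4 and C8 as its two ends. The partner in both members is acrylamide, whose double bond C3-C6 joins a methylene end, C3, to C6, the carbon bearing the carbamoyl group. Two bonds form, C4-C3 and C8-C6, and none breaks. C4-C7, C2-C8 and C3-C6 each drop to a single bond, and C7-C2 rises to a double bond. The varied group stands directly on a reacting atom: C4 is the end of the diene that bonds to C3. Each product is a bicycle: a six-membered carbon ring of C4, C7, C2, C8, C6 and C3, bridged by the oxygen between C4 and C8, with the varied group on the bridgehead C4 and the carbamoyl group on C6.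

Each structure is the one optimised at B3LYP-D3(BJ)/def2-SVP, whatever the level of its energy; which barrier is the lower is said only for gaps over 1.0 kcal/mol; the kind of energy and the medium stay the same throughout: electronic energy, in the gas phase; a barrier means, for both members, the height above the separated molecules.

At M06-2X/def2-TZVP the calculation gives 17.6 kcal/mol for the ethyl member and 19.1 kcal/mol for the acetamido member; the gap is 1.5 kcal/mol, and the lower barrier is the ethyl member's.

At ωB97M-V/def2-TZVP one finds a barrier of 17.5 kcal/mol for the ethyl member and of 18.4 kcal/mol for the acetamido member, a gap of 0.9 kcal/mol: too close to call.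

Set against M06-2X/def2-TZVP, ωB97M-V/def2-TZVP moves the ethyl member's barrier by -0.1 kcal/mol and the acetamido member's by -0.7 kcal/mol; the acetamido member's barrier less the ethyl member's makes a gap of +1.5 kcal/mol before the change and of +0.9 kcal/mol after, a move of 0.6 kcal/mol.

Across 3,577 counted pairs of 3,821 reactions in this class, by size, the median move is 0.8 kcal/mol for a barrier and 0.2 kcal/mol for a gap, and eight gaps of ten move by 0.3 kcal/mol or less; of the 1,957 pairs whose gap is called at M06-2X/def2-TZVP, the order at ωB97M-V/def2-TZVP is the same in 1,832, the reverse in none and too close to call in 125; this pair is one of those counted.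

Turning to a further pair of the class, the gap at ωB97M-V/def2-TZVP is estimated as the gap at M06-2X/def2-TZVP, plus or minus 0.3 kcal/mol in eight cases of ten; against a gap's 0.2 kcal/mol, a barrier's own median move is 0.8 kcal/mol: twice as much or more; these numbers leave aside how near either level comes to the truth.

For this pair the gap's move is 0.6 kcal/mol: beyond the 0.3 kcal/mol that covers eight cases of ten; the order of the two is called at M06-2X/def2-TZVP and too close to call at ωB97M-V/def2-TZVP.

How often such an estimate holds was counted on some computed cases of the class; for further cases it may hold less often.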